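`CC(C)/[CH:2]=[S+:1]/[O-:4].C/[CH:9]=[CH:7]/C(F)(F)F>>CC(C)[C@H:2]1[S:1][O:4][C@H:9](C)[C@H:7]1C(F)(F)F`

`CC(C)/[CH:2]=[S+:1]/[O-:4].C/[CH:9]=[CH:7]/c1ccoc1>>CC(C)[C@@H:2]1[S:1][O:4][C@@H:9](C)[C@@H:7]1c1ccoc1`

Read from left to right, both reactions drawn here are of one class: each is a 1,3-dipolar cycloaddition of a sulfine (a thiocarbonyl oxide) to an alkene.

One group is the whole change between the two drawings: the trifluoromethyl member has a trifluoromethyl group on C7 of its alkene, and the 3-furyl member has a 3-furyl group, a furan ring, on that same carbon. Everything else on the page is common to both. The sulfine is the same molecule in each reaction. Its middle atom, S1, carries a positive formal charge and is double-bonded to C2 and single-bonded to O4, which carries a negative formal charge. C2 holds one hydrogen and an isopropyl group. In each alkene, C7 is double-bonded to C9, and C9 holds a methyl group. Two bonds form in each reaction, C2-C7 and O4-C9. C2-S1 drops to a single bond, and C7-C9 drops to a single bond. The changed group therefore sits directly on a reacting atom, one end of the new C2-C7 bond. Each product is a saturated five-membered ring, running S1, O4, C9, C7, C2 and back to S1. In that ring, C2 keeps its isopropyl group, C9 its methyl group and C7 its trifluoromethyl or 3-furyl group.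

Both levels are asked on one set of geometries, optimised at B3LYP-D3(BJ)/def2-SVP; gaps of 1.0 kcal/mol or less are left uncalled; either member's barrier starts from the separated molecules; the barriers are told in electronic energy, in the gas phase.

At M06-2X/def2-TZVP, the trifluoromethyl member has a barrier of 17.9 kcal/mol and the 3-furyl member one of 16.9 kcal/mol: 1.0 kcal/mol apart, and so too close to call.

The trifluoromethyl member's barrier stands at 17.9 kcal/mol and the 3-furyl member's at 16.8 kcal/mol at ωB97M-V/def2-TZVP; between the two lies a gap of 1.1 kcal/mol, the 3-furyl member being the lower.

From M06-2X/def2-TZVP to ωB97M-V/def2-TZVP the trifluoromethyl member's barrier moves by 0.0 kcal/mol and the 3-furyl member's by -0.1 kcal/mol; the gap, the 3-furyl member's barrier less the trifluoromethyl member's, goes from -1.0 kcal/mol to -1.1 kcal/mol: a move of 0.1 kcal/mol.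

Among 481 counted pairs that 378 reactions of the class form, 0.3 kcal/mol is the median size of a barrier's move and 0.2 kcal/mol that of a gap's; eight of ten gaps move by 0.4 kcal/mol or less; where the gap is called at M06-2X/def2-TZVP, in 337 pairs, the order holds at ωB97M-V/def2-TZVP in 320, turns in none and is too close to call in 17; the count holds this pair too.

As for a further pair of this class, the estimate of the gap at ωB97M-V/def2-TZVP is the gap at M06-2X/def2-TZVP, to within 0.4 kcal/mol in eight cases of ten; against a gap's 0.2 kcal/mol, a barrier's own median move is 0.3 kcal/mol: more, but not twice as much; the 0.4 kcal/mol comes from the spread of the gaps' moves and holds nothing of the error of either level.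

For this pair the gap's move is 0.1 kcal/mol: within the 0.4 kcal/mol of eight in ten; at M06-2X/def2-TZVP the two are too close to call; at ωB97M-V/def2-TZVP the 3-furyl member has the lower barrier.

How often such an estimate holds was counted on some computed cases of the class; for further cases it may hold less often.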